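`F/[CH:9]=[CH:5]/[CH:6]=[CH2:7].CC(=O)[C:3](C)=[CH2:1]`

Two bonds have to be made in this reaction, C7-C3 and C9-C1, and nothing has to break outright. Four others change their order as drawn: C3-C1 drops to a single bond, C5-C9 drops to a single bond, C7-C6 drops to a single bond, and C6-C5 rises to a double bond. The fluoro member shows all of this at once: `F/[CH:9]=[CH:5]/[CH:6]=[CH2:7].CC(=O)[C:3](C)=[CH2:1]>>CC(=O)[C@:3]1(C)[CH2:7][CH:6]=[CH:5][C@H:9](F)[CH2:1]1`. The diene is `F/[CH:9]=[CH:5]/[CH:6]=[CH2:7]`, and the second molecule is `CC(=O)[C:3](C)=[CH2:1]`, with a methyl group and an acetyl group on C3. The new ring runs C1, C3, C7, C6, C5, C9 and closes on six atoms, with C6-C5 as its one double bond. At the transition state of each member the reacting atoms form a ring of six atoms as well.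

What is different from member to member? The second molecule stays the same throughout. The diene changes at one place, the group on C9, and the three other dienes are `[CH2:7]=[CH:6]/[CH:5]=[CH:9]/[N+](=O)[O-]`, `[CH2:7]=[CH:6]/[CH:5]=[CH:9]/Br` and `[CH2:7]=[CH:6]/[CH:5]=[CH:9]/Cl`. That group stands directly on a reacting atom, on the diene carbon that has to bond to C1. The far end of the diene, C7, bears only hydrogens in all four members. As drawn, the members fall into two groups. In the fluoro, bromo and chloro members a halogen atom is bonded to C9. In the nitro member a nitrogen atom is bonded to C9, with a formal positive charge on the nitrogen and a formal negative charge on one of its two oxygens.

Three things have to be found out, and the drawing settles none of them. How high is the barrier in each member? Does anything else move along with it? Do C7-C3 and C9-C1 take shape at one pace?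

The terms of any energy have to be fixed now: what follows is electronic energy at ωB97M-V/def2-TZVP on geometries from B3LYP-D3(BJ)/def2-SVP in the gas phase wherever nothing else is named, with each barrier counted from the separated molecules. Take the two kinds of atom on C9 side by side. Here the calculation has it that the barrier in electronic energy above the separated molecules at ωB97M-V/def2-TZVP//B3LYP-D3(BJ)/def2-SVP in the gas phase for the fluoro member, 19.2 kcal/mol, and that for the nitro member, 18.4 kcal/mol, are about the same. What about the two remaining halogen members? In the computed energies, the barrier in electronic energy above the separated molecules at ωB97M-V/def2-TZVP//B3LYP-D3(BJ)/def2-SVP in the gas phase for the bromo member, 19.5 kcal/mol, and that for the chloro member, 19.6 kcal/mol, are about the same. How wide is the whole spread, then? Over all four members the calculation arrives at a range of 1.2 kcal/mol between the lowest and the highest value of the barrier in electronic energy above the separated molecules at ωB97M-V/def2-TZVP//B3LYP-D3(BJ)/def2-SVP in the gas phase in the series. Beside it stands a range of 1.3 kcal/mol between the lowest and the highest value of the barrier in electronic energy above the separated molecules at B3LYP-D3(BJ)/def2-SVP in the gas phase in the series.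

Which other quantity changes from member to member? The energy balance of the whole reaction is the plain one to ask about. Three carbon-carbon double bonds go in on the left of the equation, and one comes out on the right, next to two new carbon-carbon single bonds. What does that exchange come to in each member? The fluoro diene comes with a reaction energy for the fluoro member of -45.8 kcal/mol in electronic energy between the separate, relaxed molecules of the two sides at ωB97M-V/def2-TZVP//B3LYP-D3(BJ)/def2-SVP in the gas phase. Next comes a reaction energy for the nitro member of -43.9 kcal/mol in electronic energy between the separate, relaxed molecules of the two sides at ωB97M-V/def2-TZVP//B3LYP-D3(BJ)/def2-SVP in the gas phase. The bromo diene stands at a reaction energy for the bromo member of -45.5 kcal/mol in electronic energy between the separate, relaxed molecules of the two sides at ωB97M-V/def2-TZVP//B3LYP-D3(BJ)/def2-SVP in the gas phase. For the remaining diene the calculation has a reaction energy for the chloro member of -44.7 kcal/mol in electronic energy between the separate, relaxed molecules of the two sides at ωB97M-V/def2-TZVP//B3LYP-D3(BJ)/def2-SVP in the gas phase.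

The next quantity belongs to the saddle point itself: the length of each new bond. How long is the bond at the end of the diene that bears only hydrogens? Across the optimised structures, in rising order of the length of C7-C3 at the transition state: the nitro member, 2.44 Å, and the chloro member, 2.45 Å, and the bromo member, 2.46 Å, about the same; the fluoro member, 2.50 Å. And how long is the bond at the carbon with the varied group? The fluoro structure has C9-C1 measuring 2.07 Å at the transition state of the fluoro member. The nitro structure has C9-C1 measuring 2.10 Å at the transition state of the nitro member. The two remaining structures show C9-C1 measuring 2.10 Å at the transition state of the chloro member and C9-C1 measuring 2.10 Å at the transition state of the bromo member.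

A length alone leaves open how much of a bond's change has taken place, and a second measure is needed for that. Here by bond order is meant the Wiberg bond order in the IAO basis, at B3LYP-D3(BJ)/def2-SVP. How far has each new bond come in the fluoro member? In the computed structure, C7-C3 has made 24% of its change in bond order at the transition state of the fluoro member, and C9-C1 has made 44% of its change in bond order. Put as a plain statement, C9-C1 is further along than C7-C3 at the transition state of the fluoro member. Does the chloro member look any different? There C7-C3 has made 26% of its change in bond order at the transition state of the chloro member, and C9-C1 has made 44% of its change in bond order. For this member too, C9-C1 is further along than C7-C3 at the transition state of the chloro member. The bromo member comes next: C7-C3 has made 26% of its change in bond order at the transition state of the bromo member, and C9-C1 has made 43% of its change in bond order. Again C9-C1 is further along than C7-C3 at the transition state of the bromo member. What of the one member with nitrogen on C9? Its figures are these: C7-C3 has made 27% of its change in bond order at the transition state of the nitro member, and C9-C1 has made 43% of its change in bond order. One question is left, and it concerns the path as a whole: where along the way from the two molecules to the ring does the saddle point stand? In the calculation, the transition state is early in all four members.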